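The reactant `[H]/N=[CH:8]/[CH2:5]/[C:1](=N\[H])[O:9]C` is a chain of three carbon atoms. C1 carries an imino nitrogen and the methoxy oxygen O9. C5 is a methylene carbon that links C1 to C8. C8 bears one hydrogen and is doubly bonded to a second imino nitrogen. The products are `N=[C:1]=[CH2:5]` and `[H]/N=[CH:8]/[O:9]C`. Read from the drawn structures, one molecule splits into two fragments. C8-O9 forms. C5-C8 breaks and C1-O9 breaks. C5-C1, drawn single in the reactant, rises to a double bond in the cumulated product. The four reacting atoms C1, C5, C8 and O9 make up a ring of four atoms at the transition state.

What would one anticipate from these structures alone? The forecaster reasoned that the imino nitrogen on C1 could support the departure of oxygen. It reasoned that C8 should readily accept an oxygen atom, so that the opening motion would be a slide of O9 from C1 toward C8. The forecaster expected the carbon-carbon bond to give way only once oxygen was largely attached to C8. The forecaster therefore expected C8-O9 to change before C5-C8, and it expected a path in two stages through one transition state. The forecaster thought that a four-membered arrangement with charge separation and the loss of a carbon-carbon single bond should make the barrier high. The forecaster pictured a late transition state, with oxygen already handed over and the carbon-carbon bond stretched.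

Two conventions are needed for what comes next. For the energies, the level is B3LYP-D3(BJ)/def2-SVP in the gas phase and the energies are given in electronic energy, unless something else is named; a barrier is counted from the minimum at the reactant end of the path. For the bonds, by bond order is meant the Wiberg bond order in the IAO basis, by charge the IAO charge.

The path is taken from the reactant end. The thing to inspect at an opening point is where O9 stands between its two carbon partners and what length the carbon-carbon bond has there: 24% into the stretch of the path in which the bonds change, the electronic energy at B3LYP-D3(BJ)/def2-SVP in the gas phase stands at 49.4 kcal/mol above the minimum at the reactant end of the path; C8-O9 is 1.94 Å long (bond order 0.18), C5-C8 is 1.81 Å long (0.85), C1-O9 is 1.40 Å long (0.94).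

The next matter is the top of the profile. The calculation gives a barrier in electronic energy above the minimum at the reactant end of the path at B3LYP-D3(BJ)/def2-SVP in the gas phase that comes to 82.2 kcal/mol. On the same geometries, a second functional yields a barrier in electronic energy above the minimum at the reactant end of the path at ωB97M-V/def2-TZVP//B3LYP-D3(BJ)/def2-SVP in the gas phase that comes to 85.9 kcal/mol. On the height, the blind forecast of 49.0 kcal/mol for the barrier in electronic energy above the minimum at the reactant end of the path at B3LYP-D3(BJ)/def2-SVP in the gas phase came out 33.2 kcal/mol too low.

Where on the path does this summit stand? In terms of position, the transition state comes at 56% of the stretch of the path in which the bonds change. The blind forecast that the transition state would be late does not hold: judged by how far the bond changes have come, the transition state is central.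

Beyond the summit the bond to look at is the old link of O9 to C1, beside the two bonds at C8: 74% into the stretch of the path in which the bonds change, the electronic energy at B3LYP-D3(BJ)/def2-SVP in the gas phase stands at 76.4 kcal/mol above the minimum at the reactant end of the path; C8-O9 is 1.45 Å long (bond order 0.85), C5-C8 is 2.43 Å long (0.10), C1-O9 is 1.72 Å long (0.45).

Do the bonds change one after another? The midpoints of the three changes can be set side by side: C5-C8 is half changed at 47% of the stretch of the path in which the bonds change, C8-O9 is half changed at 48% of that stretch, and C1-O9 is half changed at 69% of that stretch. The forecast that O9 would slide away from C1 as the opening motion does not hold: C1-O9 reaches its midpoint last. Now the sequence at C8. The blind forecast that C8-O9 would change before C5-C8 along the path stays open: the calculation does not settle it. Regarding the form of the path as a whole, the forecast that the path would run in two stages does not hold: the path runs in one stage.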